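The forecaster could see the structures, the bonds that change, the level and the medium, and it could see no number of the calculation. Here is the step it looked at: `[C@H]1(n2c3c(nc2)c(ncn3)N)[C@@H]2OC(C)(O[C@@H]2[C@@H](C[N:7](C)C/C=C\CN)O1)C.c1cc([CH2:6][Br:2])ccc1F>>CC1(C)O[C@@H]2[C@H](O1)[C@@H](C[N@+:7](C)(C/C=C\CN)[CH2:6]c1ccc(F)cc1)O[C@H]2n1cnc2c(N)ncnc21.[Br-:2]`.

The step is a halide displacement at carbon by a tertiary amine.

What can you read off the drawing? In the substrate, N7 carries a methyl group, a methylene group on the sugar ring, and an allylic chain with a cis double bond and a terminal primary amine. In the fluorobenzyl bromide, C6 bears Br2 and the fluorinated ring. Both reactants are neutral. In the product, N7 carries four carbon groups and a positive formal charge, and Br2 stands alone as bromide. N7-C6 forms and C6-Br2 breaks.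

What should the transition state look like? The forecaster reasoned that two neutral molecules becoming a separating ion pair should place it late. It expected C6-Br2 to be strongly stretched beyond its normal length. It expected N7-C6 to be nearly formed but longer than a finished bond.

And how high should the barrier be? The forecaster thought the benzylic ring should lower it. It expected the groups around N7 to cost some energy. It reasoned that the terminal amine should reach toward the departing bromide and ease the charge separation. The forecaster argued that joining two molecules into one should cost free energy. The forecaster inferred its figure for the barrier from that balance.

Now you turn to the calculation.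

Both energies and geometries were obtained with OrbMol v2, which is a neural network potential.

Barriers start from the separate molecules, in gas-phase free energy (low modes after Grimme, 298 K, 1 atm), unless noted.

How high is the climb? The calculation shows a barrier that comes to 34.7 kcal/mol. The blind forecast of 24.0 kcal/mol for the barrier lies 10.7 kcal/mol under the calculated value. The path began from one initial conformer.

Now look at the bonds themselves. The charges and the Wiberg bond orders are those of GFN2-xTB. How far have the two bonds changed? You read N7-C6 with a bond order of 0.34 at the saddle, beside C6-Br2 with a bond order of 0.45. And the charge on the two molecules? The substrate has given up charge at the transition state, and the fluorobenzyl bromide has taken up charge at the saddle point.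

Now the lengths, one bond at a time. Take the bond to bromine first. The computation shows C6-Br2 measuring 1.96 Å in the path's first minimum and C6-Br2 at 2.59 Å at the saddle point. The guess of 2.55 Å for C6-Br2 is 0.04 Å shorter than the calculated value.

Last comes the new bond to nitrogen. Here you find N7-C6 at 1.53 Å at the product end of the path and N7-C6 at 2.02 Å at the saddle. The forecast of 2.05 Å for N7-C6 is 0.03 Å longer than the calculated value. The potential approximates ωB97M-V in def2-TZVPD.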